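Which bonds have to be made and broken in `C/[CH:8]=[CH:9]/[CH2:7][B-:1](F)(F)[N+:6](C1OCCO1)=[CH2:4]>>C[C@H:8]([CH2:4][N:6](C1OCCO1)[B:1](F)F)[CH:9]=[CH2:7]`? C8-C4 has to be made and C7-B1 has to be broken. As drawn, from left to right, this step is a transfer of the allyl group from boron to the imine carbon within the adduct of an allylborane with an imine, over a ring of six, giving an aminoborane. What is the reactant? It is a neutral adduct with a formal minus on B1 and a formal plus on N6, and those two atoms are bonded to each other. B1 carries two fluorines and a chain that runs from the methylene carbon C7 to C9, which is double-bonded to C8. C8 bears a methyl group, and the C8-C9 double bond is trans as drawn. N6 is double-bonded to the methylene carbon C4 and also carries a five-membered ring with two oxygens, attached through the carbon between them. What changes on the way to the product? C9-C7 rises to a double bond, while C8-C9 and N6-C4 each drop to a single bond. C8 becomes a stereocentre holding hydrogen, methyl, C4 and C9, and neither B1 nor N6 carries a formal charge in the product. At the saddle point the six reacting atoms B1, C7, C9, C8, C4 and N6 lie as a boat. A solvent model enters by single points alone, on the geometries optimised in the gas phase; each barrier stands above the reactant at its lowest located minimum; all barriers rest on electronic energies from B3LYP-D3(BJ)/def2-SVP. In the gas phase this step's barrier is 10.1 kcal/mol; in a conductor-like polarizable continuum model of acetonitrile it is 12.5 kcal/mol, a shift of +2.4 kcal/mol with the change of medium. Taking the 81 counted steps of the class together, the median of the shifts is +2.1 kcal/mol, and +0.9 kcal/mol to +3.2 kcal/mol is the span of eight in ten; this step is one of the counted; it lies within that span. With a further step of the class in view, add 2.1 kcal/mol to its barrier in the gas phase to estimate the one in the conductor-like model of acetonitrile; the margin on that is 1.2 kcal/mol, the span's greatest distance from the median; the margin tells how well the one medium's barrier can stand in for the other's, nothing on the continuum model's accuracy; at 1.2 kcal/mol the margin is over half of the median's 2.1 kcal/mol: the rule says which way the barrier shifts rather than how far. With this step's own numbers the rule reads 10.1 kcal/mol plus 2.1 kcal/mol, or 12.2 kcal/mol; in the conductor-like model of acetonitrile the calculation finds 12.5 kcal/mol, and that leaves 0.3 kcal/mol, inside the margin; without the 2.1 kcal/mol of the rule the gap is 2.4 kcal/mol.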